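How does this nitrile sulfide add to the ring alkene, and how high is the barrier on the way?

Good question, and we can take it slowly. Let us start at the reactant end of the path, with the two partners exactly as they are drawn: `C[C:6]#[N+:7][S-:3].c1coc([C:8]2=[CH:2]CCC2)n1>>C[C:6]1=[N:7][S:3][C@:8]2(c3ncco3)CCC[C@H:2]12`. On the left stands `C[C:6]#[N+:7][S-:3]`. Its C6 carries a methyl group and is triply bonded to N7, which holds a formal positive charge. N7 is bonded in turn to S3, which holds a formal negative charge, so C6 and S3 are the two ends of a chain of three atoms. Beside it stands `c1coc([C:8]2=[CH:2]CCC2)n1`, a five-membered carbon ring with an oxazole ring attached. In that molecule C2 and C8 share the double bond; C8 bears the oxazole ring and C2 bears a hydrogen.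

The step drawn here, read from left to right, is a 1,3-dipolar cycloaddition of a nitrile sulfide to an alkene.

Now compare the two sides of the drawing, and you can read off what has to change. C6-C2 forms, and S3-C8 forms. C2-C8 drops to a single bond, and C6-N7 goes from a triple bond in the drawing to a double bond. The right side, `C[C:6]1=[N:7][S:3][C@:8]2(c3ncco3)CCC[C@H:2]12`, holds a new five-membered ring fused to the carbon ring. In it C8 carries S3 and the oxazole ring, while C2 carries C6 and its hydrogen. That much the structures tell us, and for the rest we turn to the calculation.

What follows is electronic energy at B3LYP-D3(BJ)/def2-SVP in the gas phase wherever nothing else is named, with each barrier counted from the complex of the two partners. By bond order is meant the Wiberg bond order in the IAO basis, by charge the IAO charge.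

Where does the transition state lie? The transition state lies at 25% of the stretch of the path in which the bonds change. Judged by how far the bond changes have come, the transition state is early.

How high is it? The calculation gives a barrier of 13.4 kcal/mol in electronic energy above the complex of the two partners at B3LYP-D3(BJ)/def2-SVP in the gas phase. Beside it stands a barrier of 16.7 kcal/mol in electronic energy above the complex of the two partners at ωB97M-V/def2-TZVP//B3LYP-D3(BJ)/def2-SVP in the gas phase.

Now look at the atoms of the two new bonds, C6 with C2 and S3 with C8, on the other side of the transition state. At 49% of the stretch of the path in which the bonds change the electronic energy at B3LYP-D3(BJ)/def2-SVP in the gas phase is 2.2 kcal/mol above the complex of the two partners, with C6-C2 at 1.73 Å (bond order 0.78), S3-C8 at 2.75 Å (0.42).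

Do the two bonds change together or one after the other? Along the path S3-C8 lags behind C6-C2. C6-C2 is half changed at 34% of the stretch of the path in which the bonds change, and S3-C8 is half changed at 53% of that stretch. Along the path the bonds change in one stage.

Stay with the same two pairs of atoms for one more look, with S3 and C8 as the pair to watch. At 97% of the stretch of the path in which the bonds change the electronic energy at B3LYP-D3(BJ)/def2-SVP in the gas phase is 23.5 kcal/mol below the complex of the two partners, with C6-C2 at 1.53 Å (bond order 0.97), S3-C8 at 2.12 Å (0.79). The point at 97% of that stretch is not the path's end: its energy stands 6.5 kcal/mol above the minimum at the product end of the path. The whole step has a reaction energy of -30.0 kcal/mol in electronic energy between the minima at the two ends of the path at B3LYP-D3(BJ)/def2-SVP in the gas phase. With the geometries unchanged, a better level, ωB97M-V/def2-TZVP, gives this step a reaction energy of -40.5 kcal/mol.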